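`O=[S:2]1(=O)[CH2:1][C:5](Br)=[CH:7][C@@H:3]1c1ccccc1`

Let us start with what the drawing gives us. The ring has five atoms, and one double bond stands inside it. S2 carries two oxygens and is bonded to C1 and C3. C3 also bears a phenyl group, C1 is a bare methylene, and the bromine sits on C5, next to C1. So the two ends of the ring differ as drawn: one carries the phenyl group, the other two hydrogens. On the board we have `O=[S:2]1(=O)[CH2:1][C:5](Br)=[CH:7][C@@H:3]1c1ccccc1>>O=[S:2]=O.Br[C:5](=[CH2:1])/[CH:7]=[CH:3]/c1ccccc1`. As drawn, from left to right, this step is a cheletropic loss of sulfur dioxide from a 3-sulfolene to a diene. Both C1-S2 and C3-S2 break. C1-C5 and C7-C3 each rise to a double bond, and C5-C7 drops to a single bond.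

The forecaster reasoned that the phenyl group should help C3 as C3-S2 lengthened, and that C1 would get no such help. It concluded that C3-S2 should change before C1-S2. The forecaster expected both bonds to move in one continuous stage with no hidden intermediate. The transition state should sit near the middle of the path, with both bonds stretched and neither gone. The forecaster reasoned that the help at C3 and a conjugated product should shave some height off the barrier of the unsubstituted ring.

Now we walk the path from the reactant end. What follows is electronic energy at B3LYP-D3(BJ)/def2-SVP in the gas phase wherever nothing else is named, with each barrier counted from the minimum at the reactant end of the path. The bond orders are of Wiberg's kind, in the IAO basis. Let us keep our eyes on C1-S2 and C3-S2 on the way up. At 26% of the stretch of the path in which the bonds change the electronic energy at B3LYP-D3(BJ)/def2-SVP in the gas phase is 10.4 kcal/mol above the minimum at the reactant end of the path, with C1-S2 at 1.89 Å (bond order 0.68), C3-S2 at 2.11 Å (0.52).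

Where does the transition state lie? The transition state comes at 56% of the stretch of the path in which the bonds change. The blind forecast that the transition state would be central holds: judged by how far the bond changes have come at the transition state, 51% on average (under 40% early, over 60% late), the transition state is central; the per cent of the stretch says where it lies on the way, which is another measure.

How high is the saddle? The calculation gives a barrier of 29.4 kcal/mol in electronic energy above the minimum at the reactant end of the path at ωB97M-V/def2-TZVP//B3LYP-D3(BJ)/def2-SVP in the gas phase. The path itself, as computed, carries a barrier of 15.7 kcal/mol in electronic energy above the minimum at the reactant end of the path at B3LYP-D3(BJ)/def2-SVP in the gas phase. The blind forecast of 31.0 kcal/mol for the barrier in electronic energy above the minimum at the reactant end of the path at B3LYP-D3(BJ)/def2-SVP in the gas phase lies 15.3 kcal/mol over the calculated value.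

Do the two carbon-sulfur bonds change one after the other, or together? C3-S2 reaches half of its change at 46% of the stretch of the path in which the bonds change. C1-S2 reaches half of its change at 62% of that stretch. The blind forecast that C3-S2 would change before C1-S2 along the path has the numbers leaning in its favour: they put C3-S2 ahead, though not by enough on every measure for a firm call.

What of the form of the whole path? The forecast that the path would run in one stage holds: the path runs in one stage.

On the other side of the saddle, we return to C1-S2 and C3-S2. At 98% of the stretch of the path in which the bonds change the electronic energy at B3LYP-D3(BJ)/def2-SVP in the gas phase is 6.1 kcal/mol above the minimum at the reactant end of the path, with C1-S2 at 2.75 Å (bond order 0.08), C3-S2 at 2.84 Å (0.04). The point at 98% of that stretch is not the path's end: its energy stands 6.8 kcal/mol above the minimum at the product end of the path. Overall we have a reaction energy of -0.7 kcal/mol in electronic energy between the minima at the two ends of the path at B3LYP-D3(BJ)/def2-SVP in the gas phase. B3LYP-D3(BJ)/def2-SVP puts this step's reaction energy too low: on the same geometries ωB97M-V/def2-TZVP gives +11.6 kcal/mol. In electronic energy the step is therefore uphill, not downhill.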